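Two ketones are set side by side, `CC(=O)OC[C:1](=[O:6])C(F)(F)F` and `[O:6]=[C:1](C1OCCO1)C(F)(F)F`. Each has a trifluoromethyl group on the carbonyl carbon C1. The second group on C1 is where they part: acetoxymethyl in one, 1,3-dioxolan-2-yl in the other. The atom joined to C1 is a methylene bearing one ester oxygen in the acetoxymethyl member and a ring carbon bearing two oxygens in the 1,3-dioxolan-2-yl member. Each ketone meets methanol, as drawn for the acetoxymethyl member: `[CH3:4][OH:8].CC(=O)OC[C:1](C(F)(F)F)=[O:6]>>[CH2:4]=[O:8].CC(=O)OC[C@@H:1](C(F)(F)F)[OH:6]`. H4-C1 and H8-O6 form, while H4-C4 and O8-H8 break, leaving formaldehyde and the carbinol. The varied group sits directly on C1, an atom that gains a bond.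

What should that change do to the barrier? The forecaster reasoned that the barrier should depend mainly on how electrophilic C1 is. It expected the two oxygens of the ring carbon to pull on C1 more strongly than the one ester oxygen of the methylene. The forecaster concluded that the 1,3-dioxolan-2-yl member should have the lower barrier, and it guessed a size for the gap as well.

The level is ωB97M-V/def2-TZVP//B3LYP-D3(BJ)/def2-SVP in the gas phase and the energies are given in electronic energy, unless something else is named; a barrier is counted from the separated molecules. The blind forecast that the 1,3-dioxolan-2-yl member would have the lower barrier holds: the barrier in electronic energy above the separated molecules at ωB97M-V/def2-TZVP//B3LYP-D3(BJ)/def2-SVP in the gas phase for the 1,3-dioxolan-2-yl member, 23.6 kcal/mol, is lower than that for the acetoxymethyl member, 25.4 kcal/mol. On the size of the gap, the blind forecast of 2.0 kcal/mol for the gap by which the 1,3-dioxolan-2-yl member would lie below the other, both barriers taken in electronic energy above the separated molecules at ωB97M-V/def2-TZVP//B3LYP-D3(BJ)/def2-SVP in the gas phase, came out 0.2 kcal/mol too large, which counts as a hit. Read from the acetoxymethyl side, the barrier in electronic energy above the separated molecules at ωB97M-V/def2-TZVP//B3LYP-D3(BJ)/def2-SVP in the gas phase of the acetoxymethyl member lies 1.8 kcal/mol above that of the 1,3-dioxolan-2-yl member.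

What do the two transition states look like? Charges are IAO charges and bond orders are Wiberg bond orders in the IAO basis, at B3LYP-D3(BJ)/def2-SVP. The varied group stands on C1, the atom that receives H4. The pair to ask about next is H4-C1 with H4-C4. At the transition state of the acetoxymethyl member, H4-C4 and H4-C1 are about equally far along, and at the transition state of the 1,3-dioxolan-2-yl member, H4-C4 and H4-C1 are about equally far along. Then come the bonds at the oxygen ends, H8-O6 and O8-H8. At the transition state of the acetoxymethyl member, H8-O6 and O8-H8 are about equally far along, and at the transition state of the 1,3-dioxolan-2-yl member, H8-O6 and O8-H8 are about equally far along. Along the path, the transition state is central in both members.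

What of the charge on C1 itself? The charge on C1 at the transition state of the 1,3-dioxolan-2-yl member, 0.17 e, is more negative than that at the transition state of the acetoxymethyl member, 0.20 e. Across the other reacting atoms and the bond changes, the two members are about the same in the mean share of their change in bond order that the four forming and breaking bonds have made, the charge on H4, the charge on C4, the charge on O8, the charge on H8, the charge on O6 and the synchronicity, all at the transition state.

Where does each step end? The reaction energy in electronic energy between the separate, relaxed molecules of the two sides at ωB97M-V/def2-TZVP//B3LYP-D3(BJ)/def2-SVP in the gas phase for the acetoxymethyl member, -5.1 kcal/mol, is higher than that for the 1,3-dioxolan-2-yl member, -6.5 kcal/mol.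

How far does the barrier gap hang on the level? The barrier in electronic energy above the separated molecules at B3LYP-D3(BJ)/def2-SVP in the gas phase for the 1,3-dioxolan-2-yl member, 13.8 kcal/mol, is lower than that for the acetoxymethyl member, 15.7 kcal/mol.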